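Take the reactant end of the path, where no bond has started to change. Two molecules stand there. One is the azide `CS(=O)(=O)[N:2]=[N+:1]=[N-:8]`, a chain of three nitrogen atoms in the order N2, N1, N8. N2 carries the methylsulfonyl group, N1 carries the formal positive charge, and N8, at the open end of the chain, carries the formal negative charge. The other is the alkyne `CC[C:7]#[CH:6]`, whose triple bond joins C7, which bears the ethyl group, to C6, which bears a hydrogen atom.

The other side of the step is drawn as the ring `CC[c:7]1[n:2](S(C)(=O)=O)[n:1][n:8][cH:6]1`. Its five ring atoms are N2, N1, N8, C6 and C7, and it carries no formal charges. Two bonds form to close it, N2-C7 and N8-C6. N2-N1 and N1-N8 remain inside the ring as links of the old chain, and C7-C6 is drawn as a triple bond on one side and as a ring bond on the other. The methylsulfonyl group stays on N2 and the ethyl group stays on C7, and these two atoms are neighbours in the ring. The hydrogen atom stays on C6.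

The step drawn here, read from left to right, is a 1,3-dipolar cycloaddition of an azide to an alkyne.

The drawing leaves open how the energy runs between these structures and where on the way the saddle point stands. Two conventions apply to this discussion. Energies are given in electronic energy at B3LYP-D3(BJ)/def2-SVP in the gas phase and a barrier is counted from the complex of the two partners, unless something else is named. Bond orders are Wiberg bond orders in the IAO basis.

Look at the pairs N2 with C7 and N8 with C6, the atoms that the ring joins. At 1% of the stretch of the path in which the bonds change, the electronic energy at B3LYP-D3(BJ)/def2-SVP in the gas phase is 13.3 kcal/mol above the complex of the two partners, with N2-C7 at 2.51 Å (bond order 0.06), N8-C6 at 2.49 Å (0.07).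

Where does the transition state lie? The transition state lies at 28% of the stretch of the path in which the bonds change.

How high does that saddle point stand? The calculation gives a barrier of 19.5 kcal/mol above the complex of the two partners, in electronic energy at B3LYP-D3(BJ)/def2-SVP in the gas phase. Beside it stands a barrier of 22.9 kcal/mol above the complex of the two partners, in electronic energy at ωB97M-V/def2-TZVP//B3LYP-D3(BJ)/def2-SVP in the gas phase.

How far have the bond changes come at that structure? Judged by how far the bond changes have come at the transition state, 22% on average (under 40% early, over 60% late), the transition state is early; the per cent of the stretch says where it lies on the way, which is another measure. Along the path the bonds change in one stage.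

Return now to the pairs N2 with C7 and N8 with C6, this time toward the close of the stretch. At 98% of the stretch of the path in which the bonds change, the electronic energy at B3LYP-D3(BJ)/def2-SVP in the gas phase is 43.6 kcal/mol below the complex of the two partners, with N2-C7 at 1.47 Å (bond order 1.13), N8-C6 at 1.39 Å (1.27). The point at 98% of that stretch is not the path's end: its energy stands 17.4 kcal/mol above the minimum at the product end of the path. The step as a whole has a reaction energy that comes to -61.0 kcal/mol between the minima at the two ends of the path, in electronic energy at B3LYP-D3(BJ)/def2-SVP in the gas phase.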